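`O=[C:2]=[CH:3]Cl.CC(C(C)C)=[C:6]=[O:8]`

Which bonds are made and which are reduced to single bonds among the labelled atoms C2, C3, C6 and O8 is read from the reaction as drawn, `O=[C:2]=[CH:3]Cl.CC(C(C)C)=[C:6]=[O:8]>>C/C(C(C)C)=[C:6]1\[C@H:3](Cl)[C:2](=O)[O:8]1`. The step drawn here, read from left to right, is a [2+2] cycloaddition of two ketenes to a 4-alkylidene beta-lactone (the diketene type). The first reactant, `O=[C:2]=[CH:3]Cl`, has C2 as its central ketene carbon, double-bonded to C3 on one side and to an unlabelled oxygen on the other; C3 bears one hydrogen and one chlorine. The second reactant, `CC(=[C:6]=[O:8])C(C)C`, has C6 as its central ketene carbon, double-bonded to O8 on one side and on the other to an unlabelled carbon that bears a methyl group and an isopropyl group. Neither reactant carries a formal charge. Two bonds form between the molecules. The new bond C3-C6 joins the chlorine-bearing carbon of one ketene to the central carbon of the other, and the new bond C2-O8 joins the central carbon of the first ketene to the oxygen of the second. C3-C2 drops to a single bond, and C6-O8 drops to a single bond. What is new in the product, `C/C(=[C:6]1/[O:8][C:2](=O)[C@H:3]1Cl)C(C)C`, is a four-membered ring of C2, C3, C6 and O8. In that ring C2 bears a carbonyl oxygen outside the ring, C3 is a stereocentre with its hydrogen and chlorine, and C6 bears a double bond outside the ring to the carbon with the methyl and isopropyl groups. The drawing specifies the configuration at C3 and the geometry of that outer double bond. Geometries from B3LYP-D3(BJ)/def2-SVP; on them electronic energies in the gas phase, barriers from the separated molecules. The barrier of this step: 22.7 kcal/mol at B3LYP/def2-SVP; 17.0 kcal/mol at B3LYP-D3(BJ)/def2-SVP; the move, -5.7 kcal/mol. The class's own record, 266 steps computed alike: a median move of -6.1 kcal/mol, eight of ten from -7.6 kcal/mol to -4.8 kcal/mol: this step lies inside that span. The barrier at B3LYP/def2-SVP with the class's median added came within 1.5 kcal/mol of the barrier at B3LYP-D3(BJ)/def2-SVP in eight of ten or more of these steps: allow for as much on a next step of the class. Held against this step: the sum, 16.6 kcal/mol, lies 0.4 kcal/mol from the barrier at B3LYP-D3(BJ)/def2-SVP, 17.0 kcal/mol: inside the allowance.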